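The four-membered ring of `O=[N+]([O-])c1cccc([C@@H:9]2[CH:3]=[C:5](C(F)(F)F)[O:4]2)c1` is built from O4, C9, C3 and C5. C9 carries a hydrogen and a phenyl ring with a nitro group at its meta position, and it is the one stereocentre drawn in the reactant. C3 carries only a hydrogen and is joined by the ring double bond to C5, which bears the trifluoromethyl group and is also bonded to O4. The aryl group therefore stands on one end of the O4-C9 bond, while the trifluoromethyl group stands on the carbon next to the other end. The drawn product is the open chain `O=[N+]([O-])c1cccc(/[CH:9]=[CH:3]/[C:5](C(F)(F)F)=[O:4])c1`, in which O4 is a carbonyl oxygen on C5 and the aryl group stands on a new alkene carbon, C9. The step drawn here, read from left to right, is a four-electron ring opening of a 2H-oxete.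

Read from the two drawings, O4-C9 breaks and no new bond joins two separate atoms. O4-C5 rises to a double bond, C3-C9 rises to a double bond, and C5-C3 drops to a single bond. For what comes next, by bond order is meant the Wiberg bond order in the IAO basis, by charge the IAO charge, at B3LYP-D3(BJ)/def2-SVP. How long is the breaking bond at the transition state, and how far has its bond order travelled? What has happened across the rest of the ring by then? Does the oxygen end of the breaking bond take on charge? How high is the barrier, and where does the step end?

The saddle point has a single imaginary frequency of 550i cm-1. The ring starts with O4-C9 measuring 1.48 Å at the reactant end of the path, and the saddle point has O4-C9 measuring 1.99 Å at the transition state. The breaking bond stands at an O4-C9 bond order of 0.49, and O4-C9 has covered 49% of the way to its product bond order. Across the ring, the same structure has an O4-C5 bond order of 1.33, a C3-C9 bond order of 1.17 and a C5-C3 bond order of 1.53. This is a central transition state, and the path runs in one stage.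

For the oxygen, the calculation has -0.36 e on O4 at the reactant end of the path and -0.42 e on O4 at the transition state. For the carbon at the other end of the breaking bond, it has 0.11 e on C9 at the reactant end of the path and 0.09 e on C9 at the transition state.

That leaves the energies. Unless something else is named, an energy here is a free energy (low modes after Grimme, 1 atm) at ωB97M-V/def2-TZVP on geometries from B3LYP-D3(BJ)/def2-SVP in the gas phase, and a barrier is counted from the reactant at its lowest located minimum. The calculation gives the climb to the saddle point as a 20.0 kcal/mol barrier at ωB97M-V/def2-TZVP//B3LYP-D3(BJ)/def2-SVP in the gas phase, in free energy (low modes after Grimme, 1 atm), above the reactant at its lowest located minimum. The step ends with a -27.4 kcal/mol reaction energy at ωB97M-V/def2-TZVP//B3LYP-D3(BJ)/def2-SVP in the gas phase, in free energy (low modes after Grimme, 1 atm), between the reactant and the product, each at its lowest located minimum.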